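`CC(C)(C)[C+]([CH:2]=[CH2:1])[CH:6]=[CH2:9]>>CC(C)(C)C1=[CH:6][CH2:9][CH2:1][CH+:2]1`

`COC[C+]([CH:2]=[CH2:1])[CH:6]=[CH2:9]>>COCC1=[CH:6][CH2:9][CH2:1][CH+:2]1`

The two reactions drawn here belong to one class: read from left to right, each is a 4 pi electrocyclic ring closure of a pentadienyl cation.

What stays the same in the tert-butyl member and the methoxymethyl member is the five-carbon cation: a central carbon with a formal positive charge carries two vinyl arms, C2 bonded to terminal C1 and C6 bonded to terminal C9. One new bond forms, C1-C9, between the two terminal methylene carbons, and no bond breaks. C1-C2 and C6-C9 each drop to a single bond, and the bond from the central carbon to C6 is drawn double in the product. The one group changed stands on the central carbon: a tert-butyl group in one member, a methoxymethyl group in the other. That carbon is bonded to C2 and C6, and it lies two bonds from C1 and from C9. Each product is a five-membered ring cation with one carbon-carbon double bond. In it, the formal positive charge stands on C2, and the group stays on the ring carbon between C2 and C6.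

Each structure is the one optimised at B3LYP-D3(BJ)/def2-SVP, whatever the level of its energy; all barriers here are electronic energies in the gas phase; a gap is called only where it is larger than 1.0 kcal/mol; for either member a barrier is the height above the reactant at its lowest located minimum. At B3LYP/def2-SVP the calculation gives 8.0 kcal/mol for the tert-butyl member and 9.1 kcal/mol for the methoxymethyl member; between the two lies a gap of 1.1 kcal/mol, the tert-butyl member being the lower. At B3LYP-D3(BJ)/def2-SVP, the tert-butyl member has a barrier of 7.8 kcal/mol and the methoxymethyl member one of 8.6 kcal/mol; at 0.8 kcal/mol apart the two are too close to call. Set against B3LYP/def2-SVP, B3LYP-D3(BJ)/def2-SVP moves the tert-butyl member's barrier by -0.2 kcal/mol and the methoxymethyl member's by -0.5 kcal/mol; with its sign, as the methoxymethyl member's barrier less the tert-butyl member's, the gap reads +1.1 kcal/mol and then +0.8 kcal/mol: a move of 0.3 kcal/mol. Over 44 counted pairs, made of 31 reactions of this class, a single barrier moves by a median of 0.2 kcal/mol, the gap of a pair by a median of 0.3 kcal/mol, signs left aside; eight of ten gaps keep within 0.7 kcal/mol; among the 40 pairs with a called gap at B3LYP/def2-SVP the order is the same at B3LYP-D3(BJ)/def2-SVP for 39, the other way round for none and too close to call for 1; this pair is among those counted. If a further pair of this class is in question, carry the gap over from B3LYP/def2-SVP to B3LYP-D3(BJ)/def2-SVP unchanged and allow 0.7 kcal/mol, which covers eight cases of ten; a barrier by itself moves by 0.2 kcal/mol in the median, no further than a gap (0.3 kcal/mol); none of these numbers says how accurate either level is. This pair's gap moves by 0.3 kcal/mol, within the 0.7 kcal/mol that eight of ten keep; and the order that is called at B3LYP/def2-SVP cannot be called at B3LYP-D3(BJ)/def2-SVP.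

How often such an estimate holds was counted on some computed cases of the class; for further cases it may hold less often.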